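`Fc1ccccc1[C:2]#[N+:9][S-:6].CO[C:5]#[CH:8]>>CO[c:5]1[s:6][n:9][c:2](-c2ccccc2F)[cH:8]1`

`Fc1ccccc1[C:2]#[N+:9][S-:6].CC[C:5]#[CH:8]>>CC[c:5]1[s:6][n:9][c:2](-c2ccccc2F)[cH:8]1`

Taken from left to right as drawn, the one reaction is a 1,3-dipolar cycloaddition of a nitrile sulfide to an alkyne and so is the other.

The methoxy member and the ethyl member part ways at one spot: C5 of the alkyne carries a methoxy group in the one and an ethyl group in the other. On the left-hand side of each stand two molecules. One is the nitrile sulfide, a chain C2, N9, S6 with a fluorophenyl ring on C2, a triple bond from C2 to N9, a formal positive charge on N9 and a formal negative charge on S6. The other is a terminal alkyne with a triple bond from C5 to C8, where C8 bears the hydrogen and C5 bears the group. On the right-hand side of each stands one molecule, a five-membered ring of C5, S6, N9, C2 and C8, with the fluorophenyl ring on C2 and the formal charges gone. That ring has two new bonds, C2-C8 and S6-C5. Gone are the two triple bonds: the atoms of C2-N9 and of C8-C5 remain joined, now as ring bonds. The changed group sits on C5 on both sides, directly on an atom whose bonds change: on the left at the end of the alkyne, with C8 as its neighbour, on the right on the ring carbon joined to S6 and C8. In the methoxy member its oxygen is the atom attached to C5; in the ethyl member a methylene carbon is.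

Either member's reaction energy is a difference between the separate, relaxed molecules of the two sides: right-hand side less left-hand side; the level B3LYP-D3(BJ)/def2-SVP and electronic energy are common to the four reaction energies; lower means further towards the negative; at 1.0 kcal/mol or less apart, two reaction energies are too close to call; the structures of reactants and products were optimised once, in the gas phase, and both media use them.

In the gas phase the methoxy member shows a reaction energy of -87.2 kcal/mol, the ethyl member one of -81.2 kcal/mol; the difference comes to 6.0 kcal/mol, and the lower value belongs to the methoxy member.

For the reaction energy in a conductor-like polarizable continuum model of toluene the calculation returns -85.2 kcal/mol for the methoxy member and -79.1 kcal/mol for the ethyl member: the methoxy member is lower in reaction energy by 6.1 kcal/mol.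

Run the ethyl member's reaction forwards and the methoxy member's backwards, on paper: the energy of that exchange is the ethyl member's reaction energy less the methoxy member's.

Putting the conductor-like model of toluene in place of the gas phase shifts the methoxy member's reaction energy by +2.0 kcal/mol and the ethyl member's by +2.1 kcal/mol; the difference between the two changes by 0.1 kcal/mol, from +6.0 kcal/mol to +6.1 kcal/mol.

For 363 pairs from 281 reactions of the class, 0.2 kcal/mol is the median size of a difference's change, 1.8 kcal/mol that of a reaction energy's shift; in eight pairs out of ten the change is 0.6 kcal/mol or less; for the 186 pairs that can be ranked in the gas phase, the ranking in the conductor-like model of toluene is the same in 176, reversed in none and too close to call in 10; this pair was itself counted.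

If the pair is a new one of this class, the difference in the gas phase is kept as the estimate in the conductor-like model of toluene, with 0.6 kcal/mol either way covering eight cases out of ten; of the 186 ranked pairs the ranking survives in 176; the 0.2 kcal/mol of a difference compares with 1.8 kcal/mol for a reaction energy on its own: at least double; the 0.6 kcal/mol reflects how the differences scatter, not how accurate the continuum model is.

In this pair the difference changes by 0.1 kcal/mol, within the rule's 0.6 kcal/mol; the methoxy member stays the lower member, in the gas phase and in the conductor-like model of toluene.

How often such an estimate holds was counted on some computed cases of the class; for further cases it may hold less often.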